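I start with the drawings. The trifluoromethyl member reacts like this: `C[C:7]1=[C:11](C(F)(F)F)[C@H:4]2[C:10](=O)[O:5][C@@H:2]1[C:8](C(F)(F)F)=[CH:9]2>>O=[C:10]=[O:5].C[c:7]1[cH:2][c:8](C(F)(F)F)[cH:9][cH:4][c:11]1C(F)(F)F`. The methoxy member starts from `CO[C:8]1=[CH:9][C@H:4]2[C:10](=O)[O:5][C@@H:2]1[C:7](C)=[C:11]2C(F)(F)F`. I read the bridge first. O5 sits on C2, C10 sits on C4, and C10 carries the carbonyl oxygen. Both drawings have a methyl group on C7 and a trifluoromethyl group on C11. Two bonds must break, C2-O5 and C4-C10. Carbon dioxide leaves and the carbons C2, C7, C11, C4, C9 and C8 end up as a substituted benzene ring. The one change sits on C8, which holds either a trifluoromethyl group or a methoxy group. C8 is bonded to C2, and C2 loses its bond to O5. I place the change next to a reacting atom.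

The forecaster reasoned that C2 would carry some positive charge as C2-O5 lengthens. It reasoned, mistakenly, that the methoxy group would stabilise that charge by donating electrons; in fact the group sits on the middle carbon of the allyl unit C2-C8-C9, where its lone pair cannot delocalise the charge. The forecaster argued that the trifluoromethyl group would withdraw electron density from C8 and hence from C2. The forecaster expected the methoxy member to react over the lower barrier. The forecaster reasoned that the gap should stay limited because the step would be concerted and the product stabilised in both members.

Barriers are counted from the reactant at its lowest located minimum; unless something else is named they are given in electronic energy, in the gas phase, at ωB97M-V/def2-TZVP//B3LYP-D3(BJ)/def2-SVP. On the order of the two members, the blind forecast that the methoxy member would have the lower barrier does not hold: the barrier in electronic energy above the reactant at its lowest located minimum at ωB97M-V/def2-TZVP//B3LYP-D3(BJ)/def2-SVP in the gas phase for the trifluoromethyl member, 22.7 kcal/mol, is lower than that for the methoxy member, 24.5 kcal/mol. The blind forecast of 2.5 kcal/mol for the gap by which the methoxy member would lie below the other, both barriers taken in electronic energy above the reactant at its lowest located minimum at ωB97M-V/def2-TZVP//B3LYP-D3(BJ)/def2-SVP in the gas phase, came out 4.3 kcal/mol too large. Taking the pair directly, the barrier in electronic energy above the reactant at its lowest located minimum at ωB97M-V/def2-TZVP//B3LYP-D3(BJ)/def2-SVP in the gas phase of the methoxy member lies 1.8 kcal/mol above that of the trifluoromethyl member.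

Now the transition states. Bond orders are Wiberg bond orders in the IAO basis, at B3LYP-D3(BJ)/def2-SVP. I take C2-O5 now, the bond beside the change, and then C4-C10. Across the pair, the two members are about the same in the mean share of their change in bond order that the two breaking bonds have made, the share of its change in bond order that C4-C10 has made and the share of its change in bond order that C2-O5 has made, all at the transition state. Within the trifluoromethyl member, at the transition state of the trifluoromethyl member, C4-C10 is less advanced than C2-O5. For the other member, C2-O5 is further along than C4-C10 at the transition state of the methoxy member. Along the path, the transition state is central in both members.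

How evenly do the bonds change? The synchronicity at the transition state of the methoxy member, 0.73, is smaller than that at the transition state of the trifluoromethyl member, 0.80.

Where does the step end? Both members give carbon dioxide and a substituted benzene. The reaction energy in electronic energy between the separate, relaxed molecules of the two sides at ωB97M-V/def2-TZVP//B3LYP-D3(BJ)/def2-SVP in the gas phase for the trifluoromethyl member, -43.0 kcal/mol, and that for the methoxy member, -42.4 kcal/mol, are about the same.

One more pair of barriers closes my check. The calculation also has an 18.1 kcal/mol barrier in electronic energy above the reactant at its lowest located minimum at B3LYP-D3(BJ)/def2-SVP in the gas phase for the trifluoromethyl member. Beside it stands a 19.1 kcal/mol barrier in electronic energy above the reactant at its lowest located minimum at B3LYP-D3(BJ)/def2-SVP in the gas phase for the methoxy member.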